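`C[C:1]#[CH:4].C1COC([S:3][OH:7])O1`

A cyclopentyl group on S3 gives way to a 1,3-dioxolan-2-yl group, and the two reactions differ in nothing else. Both groups are five-membered rings. In the 1,3-dioxolan-2-yl group, two ring oxygen atoms flank the carbon that carries the sulfur, and in the cyclopentyl group all five ring atoms are carbon. The 1,3-dioxolan-2-yl member is drawn as `C[C:1]#[CH:4].C1COC([S:3][OH:7])O1>>C[C:1](=[CH2:4])[S@:3](C1OCCO1)=[O:7]`. The cyclopentyl member brings the same alkyne, `C#CC`, to the partner `C1CCC([S:3][OH:7])C1`.

The drawing tells what has to happen. Two bonds form and one breaks, all in the same step: C1-S3 forms, C4-H7 forms, and O7-H7 breaks. H7 thus passes from O7 to the terminal alkyne carbon C4, while S3 takes up the internal carbon C1. The exchanged group therefore sits directly on an atom that gains a bond, and O7, which loses H7, is a neighbour of that same atom.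

Three questions are open. How high is the barrier with each group? How far has each of the three bonds come at the transition state, and how long is it? Where does each step end in energy?

The barrier comes first, and energies are given in electronic energy at ωB97M-V/def2-TZVP//B3LYP-D3(BJ)/def2-SVP in the gas phase and a barrier is counted from the separated molecules, unless something else is named. With the group exchanged on S3, going from the cyclopentyl member to the 1,3-dioxolan-2-yl member raises the barrier in electronic energy above the separated molecules at ωB97M-V/def2-TZVP//B3LYP-D3(BJ)/def2-SVP in the gas phase by 1.3 kcal/mol, from 13.7 kcal/mol to 15.0 kcal/mol.

Now the two transition states. For the progress of each bond, bond orders are Wiberg bond orders in the IAO basis, at B3LYP-D3(BJ)/def2-SVP. The new bond at the changed atom is C1-S3, the natural place to begin. Does it stand at the same point with either ring on sulfur? And what of the two bonds at H7, one atom away from S3 through O7? Set side by side, the two members are about the same in the C4-H7 distance, the C1-S3 distance, the O7-H7 distance, the share of its change in bond order that C4-H7 has made, the share of its change in bond order that C1-S3 has made and the share of its change in bond order that O7-H7 has made, all at the transition state.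

Within each member, the transfer of H7 can then be read on its own. In the calculation, at the transition state of the 1,3-dioxolan-2-yl member, O7-H7 and C4-H7 are about equally far along. Likewise, at the transition state of the cyclopentyl member, O7-H7 and C4-H7 are about equally far along. Along the path, the transition state is central in both members.

The end of the step comes next, with the vinyl product carrying the sulfur on C1. Here the reaction energy in electronic energy between the separate, relaxed molecules of the two sides at ωB97M-V/def2-TZVP//B3LYP-D3(BJ)/def2-SVP in the gas phase for the 1,3-dioxolan-2-yl member, -28.3 kcal/mol, is higher than that for the cyclopentyl member, -30.9 kcal/mol.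

A final look goes to the barriers from the geometry calculations, where the barrier in electronic energy above the separated molecules at B3LYP-D3(BJ)/def2-SVP in the gas phase for the cyclopentyl member, 7.5 kcal/mol, and that for the 1,3-dioxolan-2-yl member, 8.4 kcal/mol, are about the same.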